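Which groups sit on and next to the reacting atoms? The reaction as drawn is `C[C:4]1=[C:3](c2ccc(Cl)cc2)[C@H:8]2CC[C@@H:7]1[C:2]2=[O:6]>>C[C:4]1=[CH:7]CC[CH:8]=[C:3]1c1ccc(Cl)cc1.[C-:2]#[O+:6]`. As drawn, from left to right, this step is a cheletropic loss of carbon monoxide from a cyclic ketone to a diene.

Which atoms carry what in the ketone? C2 is the carbonyl carbon, double-bonded to O6 and singly bonded to C7 and C8. C7 and C8 each carry one hydrogen and are joined to each other by a bridge of two methylene groups. C7 is also bonded to C4, and C8 to C3. C3 and C4 are joined by a double bond; C4 bears a methyl group and C3 a para-chlorophenyl group.

How is the skeleton built? The carbonyl carbon C2 is a one-atom bridge across a six-membered carbon ring made of C3, C4, C7, C8 and the two methylene carbons.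

Which bonds to C2 change? C8-C2 breaks and C7-C2 breaks, and C2 leaves with O6 as carbon monoxide. C2-O6, drawn double in the ketone, is drawn triple in the small product, with a formal negative charge on C2 and a formal positive charge on O6.

What becomes of the six-membered ring? C3-C4 drops to a single bond. C8-C3 rises to a double bond, and C4-C7 rises to a double bond.

Barriers are heights above the reactant at its lowest located minimum; barriers are told in electronic energy, at B3LYP-D3(BJ)/def2-SVP; nothing was optimised in a solvent model: the gas-phase geometries are kept, and the energy in such a model is computed on them as they are. In the gas phase this step's barrier is 37.6 kcal/mol; in a conductor-like polarizable continuum model of acetonitrile it is 39.9 kcal/mol, and the shift is +2.3 kcal/mol. Among the steps counted for the class, 453 in all, the median of the shifts is +1.9 kcal/mol, and +1.0 kcal/mol to +2.4 kcal/mol is the span of eight in ten; this step is one of the counted; it lies within that span. Should a further step of the class come up, the estimate of the barrier in the conductor-like model of acetonitrile is the value in the gas phase plus 1.9 kcal/mol, the margin being 0.9 kcal/mol, the span's greatest distance from the median; such a margin leaves the continuum model's own error aside. Worked through for this step, 37.6 kcal/mol plus 1.9 kcal/mol equals 39.5 kcal/mol, and the calculation in the conductor-like model of acetonitrile has 39.9 kcal/mol, so that 0.4 kcal/mol lies between the two, inside the margin; with nothing added the gap would be 2.3 kcal/mol.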